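`[Pd+:5]([c:4]1nccn2c1nc(c2-c1ccnc(SC)n1)-c1ccccc1)(<-[OH:6][B-:3]1(OCCO1)[c:1]1ccc(F)cc1)<-[P:2](C(C)(C)C)(C(C)(C)C)C(C)(C)C`

On both sides of the step, Pd5 holds the phosphine, the fused heteroaromatic ring system through C4, and O6, which also stays bonded to B3: `[Pd+:5]([c:4]1nccn2c1nc(c2-c1ccnc(SC)n1)-c1ccccc1)(<-[OH:6][B-:3]1(OCCO1)[c:1]1ccc(F)cc1)<-[P:2](C(C)(C)C)(C(C)(C)C)C(C)(C)C>>[Pd:5]([c:1]1ccc(F)cc1)([c:4]1nccn2c(-c3nc(ncc3)SC)c(-c3ccccc3)nc12)(<-[OH:6][B:3]1OCCO1)<-[P:2](C(C)(C)C)(C(C)(C)C)C(C)(C)C`. In kind, the step is a transmetalation from boron to palladium. The phosphine is tri-tert-butylphosphine, bound through P2. The neural network potential OrbMol v2 yielded structures and energies. The ring system on Pd5 carries a phenyl group and a pyrimidine ring with a methylsulfanyl group, and both ride along unchanged. B3 carries a ring built from ethylene glycol and a fluorophenyl group. In the starting form Pd5 bears a positive charge and B3 a negative charge; in the final form both charges are gone. The group that travels is the fluorophenyl ring: C1 leaves B3 for Pd5. Does this ring already touch the metal in the starting form? At the start C1 is bound to B3 and already reaches the fourth site on Pd5. How far do the two bonds at C1 travel? Pd5-C1 moves from 2.38 Å through 2.14 Å at the top of the barrier to 2.03 Å. C1-B3 is 1.64 Å in the starting form and 2.00 Å at the top of the barrier. How does the triangle of Pd5, C1 and B3 open? The angle Pd5-C1-B3 is 83° in the starting form and 76° at the top of the barrier. Which atoms face each other on the metal along the way? At the top of the barrier the four atoms on Pd5 pair off, C1 across from P2 and O6 across from C4. What happens to the link between boron and oxygen? B3-O6 passes from 1.56 Å through 1.46 Å at the top of the barrier to 1.39 Å. Do the two bonds that hold P2 and C4 on the metal respond? At the top of the barrier Pd5-P2 measures 2.39 Å; it is 2.34 Å in the starting form and 2.46 Å in the final form. At the top of the barrier Pd5-C4 stands at 1.97 Å; it is 1.96 Å in the starting form and 1.95 Å in the final form. The potential was fitted to ωB97M-V/def2-TZVPD. How much energy does the transfer take? The scale is gas-phase electronic energy, from the starting minimum. The step takes a climb of 10.1 kcal/mol to the saddle point. The path was followed from one starting conformer. Counted from the start, the final form is 7.9 kcal/mol lower. The final form faces 18.0 kcal/mol for the reverse step. No further arrangement of the groups round palladium was computed.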